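The forecaster saw the structures of the step, the bonds that change and the question asked; it saw no number from the calculation, neither an energy nor a length. The step as drawn is `c1ccc(-[c:7]2[cH:4][cH:1]o[cH:5]2)cc1.FC(F)[CH:3]=[O:6]>>FC(F)[C@H:3]1[C@H:1]2O[C@H:5]([C:7](c3ccccc3)=[CH:4]2)[O:6]1`. As drawn, from left to right, this step is a hetero-Diels-Alder reaction of a diene with a heterodienophile. Partner A is `c1ccc(-[c:7]2[cH:4][cH:1]o[cH:5]2)cc1`, which bears C1, C4, C5 and C7, and partner B is `[O:6]=[CH:3]C(F)F`, which bears C3 and O6. In partner A the five-membered ring holds one oxygen, and C1 and C5 are the two ring carbons bonded to that oxygen. C7 carries the phenyl group and is bonded to C4 and C5. In partner B, C3 carries the difluoromethyl group and is double-bonded to O6. Two bonds form as drawn, C1-C3 and C5-O6, and the ring oxygen ends up bridging C1 and C5. C3-O6 drops to a single bond, C1-C4 and C7-C5 each drop to a single bond, and C4-C7 rises to a double bond. The path followed is the exo one, and the reacting atoms form a ring of six atoms.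

The forecaster reasoned that the two fluorine atoms would pull electron density away from C3 and make it strongly electrophilic. It reasoned that partner A would attack through C1 first. The ring oxygen was expected to donate into a cation developing on the ring, and the phenyl group on C7 was mistakenly expected to add some delocalisation; in fact attack through C1 leaves C7 as the middle carbon of the allyl cation, so the charge cannot spread into the phenyl group. The forecaster concluded that C1-C3 should be the advanced bond at the transition state and that C5-O6 should lag behind at a considerably longer distance. The oxygen end was thought to be the weaker bonding partner at this stage. Partner A would have to give up the stabilisation of its ring, and that should raise the barrier. Carbonyl groups were thought to be sluggish partners unless activated, and the forecaster assumed that the difluoromethyl group would supply that activation. The forecaster judged that these two effects should set the height of the barrier with no catalyst present. Bond formation should be partly advanced at one end and barely begun at the other, and the ring should keep part of its character, so the forecaster judged the transition state to be central overall rather than clearly early or late.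

The computed path has a saddle point with a single imaginary frequency of 476i cm-1, and along the path the bonds change in one stage. Of the stretching of the two forming bonds in the imaginary mode, C1-C3 makes up 60%. Energies come next, and unless something else is named, an energy here is an electronic energy at ωB97M-V/def2-TZVP on geometries from B3LYP-D3(BJ)/def2-SVP in the gas phase and a barrier is counted from the separated molecules. Between the two ends of the step stands a reaction energy that comes to -7.4 kcal/mol between the separate, relaxed molecules of the two sides, in electronic energy at ωB97M-V/def2-TZVP//B3LYP-D3(BJ)/def2-SVP in the gas phase. The climb to the saddle point can be split into the cost of deforming each partner and the interaction that pays some of it back. The 26.6 kcal/mol of electronic energy to distort partner A, the 19.1 kcal/mol of electronic energy to distort partner B and the electronic interaction energy of -31.4 kcal/mol between them add up to the barrier of 14.3 kcal/mol in electronic energy above the separated molecules at B3LYP-D3(BJ)/def2-SVP in the gas phase. The electronic distortion energy of partner A at B3LYP-D3(BJ)/def2-SVP in the gas phase, 26.6 kcal/mol, is larger than that of partner B, 19.1 kcal/mol. The reference figure for the step is a 16.3 kcal/mol barrier above the separated molecules, in electronic energy at ωB97M-V/def2-TZVP//B3LYP-D3(BJ)/def2-SVP in the gas phase, and the blind forecast of 24.0 kcal/mol for the barrier in electronic energy above the separated molecules at ωB97M-V/def2-TZVP//B3LYP-D3(BJ)/def2-SVP in the gas phase lies 7.7 kcal/mol over the calculated value.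

Now the geometry of the carbon-carbon bond. The path ends with C1-C3 measuring 1.57 Å at the product end of the path. The optimised saddle point has C1-C3 measuring 1.88 Å at the transition state, and the forecast of 2.05 Å for C1-C3 is 0.17 Å longer than the calculated value. The carbon-oxygen bond closes with C5-O6 measuring 1.45 Å at the product end of the path. Back at the saddle point, the structure shows C5-O6 measuring 2.04 Å at the transition state, and the forecast of 2.45 Å for C5-O6 is 0.41 Å longer than the calculated value.

For the electronic side of these bonds, charges are IAO charges and bond orders are Wiberg bond orders in the IAO basis, at B3LYP-D3(BJ)/def2-SVP. The saddle point carries C1-C3 with a bond order of 0.57 at the transition state and C5-O6 with a bond order of 0.35. The ring of partner A has C4-C7 with a bond order of 1.54, C1-C4 with a bond order of 1.20 and C7-C5 with a bond order of 1.22. In the carbonyl group of partner B the structure has C3-O6 with a bond order of 1.36. Measured against the two ends of the path, C1-C3 has made 61% of its change in bond order, and C5-O6 has made 38% of its change in bond order. On average the two forming bonds stand at 49% of their change in bond order, and the blind forecast that the transition state would be central holds: the saddle point is central.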